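`C[CH-:5]/[NH+:7]=[CH:8]/N.O[CH3:4]`

Five atoms make up the ring in which the bonds change at the saddle point: C4, C5, N7, C8 and H4. What has to be known about this ring, and in what sequence? The drawn structures come first. In `C[CH-:5]/[NH+:7]=[CH:8]/N`, C5 carries the formal negative charge and N7 the formal positive charge, and N7 is doubly bonded to C8, which bears an amino group. In `[CH3:4]O`, C4 carries the hydroxyl group and the hydrogen H4. Reading the labelled reaction, `C[CH-:5]/[NH+:7]=[CH:8]/N.O[CH3:4]>>C[CH:5]([NH:7][CH2:8]N)[CH2:4]O`, C5-C4 forms, C8-H4 forms and C4-H4 breaks. C8-N7 drops to a single bond. The product, `C[CH:5]([CH2:4]O)[NH:7][CH2:8]N`, has C5 joined to both C4 and N7, while C8 now holds the former H4. So two bonds form and one breaks in this step.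

How high is the saddle point of this step, and how much does that figure depend on the level that delivers it? Those questions stay open until the geometries are pinned down. The saddle point and the minima on both sides were optimised at B3LYP-D3(BJ)/def2-SVP, and every other level here is a single point on those geometries. One convention comes next: barriers are counted from the separated molecules; unless something else is named they are given in electronic energy, in the gas phase, at B3LYP-D3(BJ)/def2-SVP. The calculation gives this step a barrier of 27.8 kcal/mol in electronic energy above the separated molecules at B3LYP-D3(BJ)/def2-SVP in the gas phase.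

A careful reader now asks what another level makes of the same structures. The next single point yields a barrier of 32.9 kcal/mol in electronic energy above the separated molecules at B3LYP/def2-SVP//B3LYP-D3(BJ)/def2-SVP in the gas phase. What is the shift against the geometry's own level? Set against B3LYP-D3(BJ)/def2-SVP, B3LYP/def2-SVP//B3LYP-D3(BJ)/def2-SVP raises the barrier, counted from the separated molecules, by 5.1 kcal/mol, both in electronic energy in the gas phase. Two levels with a different basis set remain to be checked. The first of them brings a barrier of 30.9 kcal/mol in electronic energy above the separated molecules at M06-2X/def2-TZVP//B3LYP-D3(BJ)/def2-SVP in the gas phase. And its shift? Set against B3LYP-D3(BJ)/def2-SVP, M06-2X/def2-TZVP//B3LYP-D3(BJ)/def2-SVP raises the barrier, counted from the separated molecules, by 3.1 kcal/mol, both in electronic energy in the gas phase. The remaining single point comes to a barrier of 29.5 kcal/mol in electronic energy above the separated molecules at ωB97M-V/def2-TZVP//B3LYP-D3(BJ)/def2-SVP in the gas phase. One number is still missing, the shift for this last level. Set against B3LYP-D3(BJ)/def2-SVP, ωB97M-V/def2-TZVP//B3LYP-D3(BJ)/def2-SVP raises the barrier, counted from the separated molecules, by 1.7 kcal/mol, both in electronic energy in the gas phase.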